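`CC[C:1]#[N+:8][N-:3]C.CO[C:4]#[CH:5]>>CC[c:1]1[n:8][n:3](C)[c:4](OC)[cH:5]1`

`C[N-:3][N+:8]#[C:1]C(F)(F)F.CO[C:4]#[CH:5]>>CO[c:4]1[n:3](C)[n:8][c:1](C(F)(F)F)[cH:5]1`

One class holds both reactions shown: taken from left to right as drawn, either one is a 1,3-dipolar cycloaddition of a nitrile imine to an alkyne.

The ethyl member and the trifluoromethyl member share one alkyne, with a methoxy group on C4 and a hydrogen on C5, and in both the nitrile imine carries a methyl group on N3. The left-hand side of each reaction holds two separate molecules: the nitrile imine, with its chain of C1, N8 and N3, a triple bond C1-N8, a positive formal charge on N8 and a negative one on N3; and the alkyne, with its triple bond C5-C4. The right-hand side of each holds one molecule, built on a five-membered ring of C1, N8, N3, C4 and C5. That ring contains two bonds absent from the left-hand side, C1-C5 and N3-C4, the new bonds of both reactions. No bond is lost outright: C1-N8 and C5-C4 remain as bonds within the ring, drawn there without their triple character, and the formal charges on N8 and N3 are gone. The one group changed stands on C1: an ethyl group in the ethyl member, a trifluoromethyl group in the trifluoromethyl member. It is attached directly to C1 on both sides of the reaction, and C1 is an atom that acquires the new bond C1-C5.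

Two reaction energies within 1.0 kcal/mol of each other are too close to call; otherwise the more negative one is named as the lower; the reaction energies compared come from the single level B3LYP-D3(BJ)/def2-SVP, for the gas phase; the structures of reactants and products were optimised once, at B3LYP-D3(BJ)/def2-SVP, and their harmonic frequencies come from that level too; a reaction energy is, for both members, the difference between the separate, relaxed molecules of the two sides, left-hand side subtracted from right-hand side; each free energy is that of ideal gases at 1 atm and 298.15 K; both reactions join two molecules into one; the entropy lost with the free motion of two molecules enters only the free energy, with a plus sign. In electronic energy the ethyl member shows a reaction energy of -119.5 kcal/mol, the trifluoromethyl member one of -125.1 kcal/mol; the trifluoromethyl member's reaction energy is the lower of the two, by 5.6 kcal/mol. In free energy the reaction energy of the ethyl member is -100.0 kcal/mol and that of the trifluoromethyl member -105.6 kcal/mol: a difference of 5.6 kcal/mol, and the trifluoromethyl member lies lower. Subtracting the ethyl member's reaction energy from the trifluoromethyl member's gives the energy of a formal exchange: the trifluoromethyl member's reaction forwards, the ethyl member's backwards. From electronic energy to free energy, +19.5 kcal/mol is the shift of the ethyl member's reaction energy and +19.5 kcal/mol that of the trifluoromethyl member's: the difference stays at -5.6 kcal/mol, the same to the tenth. In this class, where 114 pairs of 136 reactions are counted, a reaction energy shifts by 19.5 kcal/mol in the median, a difference by 0.4 kcal/mol (sizes only); eight in ten differences change by 1.0 kcal/mol at most; of 87 pairs with a lower member in electronic energy, that member is still the lower in free energy in 83, the other one in 1, and the call is too close in 3; this pair was itself counted. In the case of one more pair from this class, the difference in free energy can be put equal to the one in electronic energy, a rule that is off by 1.0 kcal/mol or less eight times out of ten; the ranking is kept in 83 of 87 ranked pairs; one reaction energy alone shifts by 19.5 kcal/mol in the median, at least double the 0.4 kcal/mol of a difference; the accuracy of the harmonic treatment is not what these counts test. The rule holds exactly here: the difference is the same to the tenth at both settings; the trifluoromethyl member stays the lower member, in electronic energy and in free energy.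

How often such an estimate holds was counted on some computed cases of the class; for further cases it may hold less often.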